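To the forecaster, the product ring should be the costly feature of this step. The reactant `C[C:8](=O)[C:7](C)(C)[N:9]=[C:6]=O` carries an acetyl group and an isocyanate group on one quaternary carbon, C7, which also bears two methyl groups. In the product `C[C:8](=O)[N:9]1[C:6](=O)[C:7]1(C)C` a ring of three atoms, N9, C6 and C7, has appeared, and the acetyl carbon C8 sits on the ring nitrogen. Read off the drawings, C7-C6 forms, C8-N9 forms and C7-C8 breaks. The reacting atoms C6, C7, C8 and N9 make up a ring of four atoms at the saddle point.

The forecaster reasoned that a three-membered ring with a ring carbonyl and an acyl group on nitrogen would place the product above the reactant in energy. It reasoned that the carbon-carbon bond to be given up should be a strong one, and, mistakenly, that the two methyl groups on C7 would give little help to any positive character there, when in fact methyl groups appreciably stabilise positive charge on the carbon that bears them. The forecaster judged the isocyanate nitrogen to be a poor nucleophile toward the acetyl carbon, and it thought that the isocyanate group would have to bend before C7 could reach its carbon. From three bonds reorganising in a small array the forecaster concluded that the barrier should be high. The forecaster argued that a transition state before an energy-rich product should look like that product. It expected the bond from C7 to the acetyl carbon to be largely gone there, and it expected the bond from that carbon to nitrogen to be already fairly developed and the closer contact of the two.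

The geometry of the saddle point comes next. The calculation gives lengths of 1.57 Å for C7-C6 and 1.72 Å for C8-N9 and 1.83 Å for C7-C8 at the transition state. For the electronic picture, bond orders are Wiberg bond orders in the IAO basis and charges are IAO charges, at B3LYP-D3(BJ)/def2-SVP on the data set's geometries. The calculation gives C7-C6 with a bond order of 0.69 at the transition state, C8-N9 with a bond order of 0.53 and C7-C8 with a bond order of 0.48. The fourth bond of the reacting ring is the isocyanate carbon-nitrogen bond, and the calculation gives N9-C6 with a bond order of 1.42. On how far each bond has come: C7-C6 has made 77% of its change in bond order, C8-N9 has made 48% of its change in bond order, and C7-C8 has made 49% of its change in bond order. The ring bond can be set against the acyl shift: C7-C6 is further along than C8-N9 at the transition state, and C7-C6 is further along than C7-C8 at the transition state. As an average over the array, the three forming and breaking bonds have made 58% of their change in bond order on average at the transition state, and the calculation gives a synchronicity of 0.84 at the transition state. The charges at the two carbonyl-type carbons and at nitrogen come out as a charge of 0.44 e on C8 at the transition state, a charge of 0.44 e on C6 and a charge of -0.29 e on N9.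

The question of height remains. For what comes now, energies are given in electronic energy at B3LYP-D3/TZVP in the gas phase, unless something else is named, and a barrier is counted from the reactant as the data set optimised it on its own. The energies are the RGD1 data set's own, at B3LYP-D3/TZVP; the set assigned the saddle point to this reaction with a trained classifier and reports no path followed from it at a DFT level; bond orders and charges are ours, at B3LYP-D3(BJ)/def2-SVP on the data set's geometries. For the forward direction the calculation gives a barrier of 81.8 kcal/mol in electronic energy at B3LYP-D3/TZVP in the gas phase (above the reactant as the data set optimised it on its own). For the balance between the two sides the calculation gives a reaction energy of 25.3 kcal/mol in electronic energy at B3LYP-D3/TZVP in the gas phase (between the molecules of the two sides, each as the data set optimised it on its own). For the way back the calculation gives a reverse barrier of 56.5 kcal/mol in electronic energy at B3LYP-D3/TZVP in the gas phase (above the product as the data set optimised it on its own).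

The verdicts can now be taken item by item. On the height: the blind forecast of 52.0 kcal/mol for the barrier in electronic energy at B3LYP-D3/TZVP in the gas phase (above the reactant as the data set optimised it on its own) came out 29.8 kcal/mol too low. On the place of the saddle point between the two sides: the blind forecast that the transition state would be late does not hold: the transition state is central. On the new bond to nitrogen: the blind forecast of 1.85 Å for C8-N9 at the transition state came out 0.13 Å too long, which counts as a hit. On the bond that is given up: the forecast of 2.05 Å for C7-C8 came out 0.22 Å too long.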